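`O=[C:4]1[CH2:1][C@H:2](c2c(F)c(F)c(F)c(F)c2F)[O:7]1`

On C2 sit a pentafluorophenyl ring and one hydrogen, C1 next to it is a methylene carbon with two hydrogens, and C4 carries a carbonyl oxygen: `O=[C:4]1[CH2:1][C@H:2](c2c(F)c(F)c(F)c(F)c2F)[O:7]1>>O=[C:4]=[O:7].Fc1c(F)c(F)c([CH:2]=[CH2:1])c(F)c1F`. The step drawn here, read from left to right, is a loss of carbon dioxide from a beta-lactone ([2+2] cycloreversion to an alkene).

The reactant `O=[C:4]1[CH2:1][C@H:2](c2c(F)c(F)c(F)c(F)c2F)[O:7]1` is built around a four-membered ring, and the ring runs C4, C1, C2, O7 and back to C4. C4 is bonded to C1, to the ring oxygen O7 and, outside the ring, to the carbonyl oxygen. O7 is bonded to C2 and C4 and carries nothing further. C2 has four different partners: the aryl ring, its hydrogen, C1 and O7. It is the one stereocentre in the molecule, and the drawing fixes its configuration. The aryl ring has fluorine on all five of its free positions, so it has no hydrogen of its own. Two of those fluorines stand on the ring carbons on either side of the point where C2 is attached.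

Two bonds break, C1-C4 and C2-O7, and these two share no atom. C1-C2 rises to a double bond. O7-C4 rises to a double bond. No hydrogen changes its carbon, and the aryl ring stays on C2. The four-membered ring is gone on the right, where two molecules stand: `O=[C:4]=[O:7]` and `[CH2:1]=[CH:2]c1c(F)c(F)c(F)c(F)c1F`. C4 now bears two doubly bonded oxygens, O7 and the former carbonyl oxygen. C2 bears the aryl ring and one hydrogen, and C1 bears two hydrogens as the end of the new alkene.

On geometries from B3LYP-D3(BJ)/def2-SVP throughout: electronic energies in the gas phase, with barriers from the reactant at its lowest located minimum. -0.9 kcal/mol: by so much this step's barrier moves from M06-2X/def2-TZVP, 42.3 kcal/mol, to ωB97M-V/def2-TZVP, 41.4 kcal/mol. Of its class 167 steps are computed alike: for them that move has a median of -0.6 kcal/mol, and eight of ten lie between -1.2 kcal/mol and 0.0 kcal/mol: this step lies inside that span. For a next step of this class computed alike: add the class's median to the barrier at M06-2X/def2-TZVP and allow for 0.6 kcal/mol: in eight of ten or more of these steps the sum lay that near the barrier at ωB97M-V/def2-TZVP. For this step too the sum came within the allowance: 41.7 kcal/mol, 0.3 kcal/mol from its barrier at ωB97M-V/def2-TZVP; with nothing added the two barriers lie 0.9 kcal/mol apart; this step is one of the 167 steps counted.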